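Let us put two arrows on the board before we say anything about them. `C[N:9](C)[CH:12]1C[CH:3]=[N:7][O:8]1>>C[N:9](C)[C@H:3]1C[CH-:12][O+:8]=[N:7]1` we call the first reaction, and `c1c[n:2]([CH3:4])[n:5][n:11]1>>c1c[n+:2]([CH2-:4])[nH:5][n:11]1` we call the second reaction.

We begin with the first reaction and read what goes in. It is one molecule, `C[N:9](C)[CH:12]1C[CH:3]=[N:7][O:8]1`. Its ring has five members, an oxygen, a nitrogen and three carbons: a dihydroisoxazole. We walk round it. O8 is bonded to N7, and N7 is doubly bonded to C3. C3 carries one hydrogen and is joined to an unlabelled methylene carbon. The methylene carbon is joined to C12, and C12 is bonded in turn to O8. C12 carries one hydrogen and, outside the ring, the dimethylamino group, whose nitrogen is N9. At the start, then, C12 has an oxygen and a nitrogen on it, and nothing in the drawing bears a charge.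

Now the changes. N9-C3 forms: the amine nitrogen, with its two methyl groups still on it, bonds to the carbon of the carbon-nitrogen double bond, the one beyond the methylene group. C12-N9 breaks, and the carbon next to oxygen is left without its amine. C3-N7 drops to a single bond. In the product, `C[N:9](C)[C@H:3]1C[CH-:12][O+:8]=[N:7]1`, the ring has the same atoms in the same sequence, and the dimethylamino group has gone from C12 to C3. C3 is now drawn as a stereocentre with four different neighbours: N9, N7, the methylene carbon and a hydrogen. C12 keeps its one hydrogen and is drawn with a negative charge, O8 is drawn with a positive charge, and the bond between the ring oxygen and the ring nitrogen is drawn double. These two charges are new. Every hydrogen stays on its carbon: we count ten bonds to hydrogen on the left, six in the two methyl groups, two on the methylene carbon, one on C12 and one on C3, and we find the same ten on the right.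

The level is ωB97M-V/def2-TZVP on geometries from B3LYP-D3(BJ)/def2-SVP in the gas phase throughout; each barrier is counted from the minimum at the reactant end of the path. Zero-point and thermal terms come from a frequency calculation at B3LYP-D3(BJ)/def2-SVP, at 298.15 K. From electronic energy to free energy, the first reaction's barrier in kcal/mol reads 70.9 (electronic energy), 68.8 (zero-point energy added), 68.7 (enthalpy), 69.3 (free energy, harmonic, 1 atm), 69.1 (free energy, low modes after Grimme, 1 M).

On to the second reaction. What goes in is again one molecule, `c1c[n:2]([CH3:4])[n:5][n:11]1`. It is a triazole: a five-membered ring of three nitrogens in a row and two carbons, with a methyl group on an end nitrogen of the row. The methyl carbon is C4, and the nitrogen that bears it is N2. Next to N2 in the ring comes N5, the middle nitrogen, and next to N5 comes N11. The two ring carbons, each with one hydrogen, are unlabelled and link N11 to N2. H4 is one of the three hydrogens on C4. N5 bears no hydrogen and no substituent at the start.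

Now the changes in this molecule. N5-H4 forms and C4-H4 breaks: the hydrogen goes from the methyl carbon to the ring nitrogen that stands next to N2. In the product, `c1c[n+:2]([CH2-:4])[nH:5][n:11]1`, C4 is a methylene group with two hydrogens and a negative charge as drawn, N2 is drawn with a positive charge, and N5 bears a hydrogen. The ring atoms and their sequence are the same on both sides of the arrow. Of the five bonds to hydrogen on the left, three on C4 and two on the ring carbons, four are carried over, and one is exchanged for a bond from nitrogen to hydrogen.

From electronic energy to free energy, the second reaction's barrier in kcal/mol reads 71.8 (electronic energy), 68.3 (zero-point energy added), 68.0 (enthalpy), 68.8 (free energy, harmonic, 1 atm), 68.6 (free energy, low modes after Grimme, 1 M). From 1 atm to 1 M neither free-energy barrier moves: in each reaction one species becomes one saddle point. Apart from the standard state, the last step moves the first reaction's barrier by about -0.3 and the second's by about -0.2 kcal/mol: the low modes' treatment after Grimme.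

Now we set the two drawings next to each other. Where are they alike? Each starts from a neutral five-membered ring with heteroatoms next to one another, each keeps its ring, and each ends in one molecule with a carbon drawn negative and the heteroatom beside it drawn positive. In each, something leaves a carbon, and that carbon bears the minus sign afterwards. They part in what travels. In the first reaction a whole dimethylamino group, bonded through its nitrogen, goes from carbon to carbon; in the second reaction a single hydrogen goes from carbon to nitrogen. The first ring holds an oxygen and two saturated carbons; the second holds three nitrogens and is drawn unsaturated throughout. The negative carbon of the first product is a ring member; that of the second product stands outside the ring.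

Reading the moving atoms off the board, in the second reaction a hydrogen is among the atoms whose bonds form or break, in the first reaction none is; both start from one molecule and end as one. For the amine shift and the hydrogen shift, the calculation finds that with zero-point energy the second reaction's barrier changes by -3.5 and the first reaction's by -2.1 kcal/mol: the lower step, by 1.4 kcal/mol, is the second reaction's. Counting bonds to hydrogen off the drawings gave us ten on the dihydroisoxazole and five on the triazole, and above 2,500 cm-1 the first reaction has ten modes in the reactant and ten at the saddle point, the second five and four; in both the first count equals the number of bonds to hydrogen atoms; in the second reaction one bond to hydrogen breaks, C4-H4, and one such mode is missing at the saddle point; in the first reaction none breaks and none is missing. With the stretches of the bonds to hydrogen set apart from everything else in the two molecules, the modes above 2,500 cm-1 move the first reaction's barrier by +0.3 and the second's by -4.5 kcal/mol: the second reaction's part is the lower by 4.8 kcal/mol; all other modes together move the first's by -2.4 and the second's by +1.0 kcal/mol. Our pair sets a migrating amine beside a migrating hydrogen, and in this pair, as in 79 of 100 of its kind, the lower zero-point step is that of the reaction with a hydrogen among the atoms whose bonds form or break. In the second reaction the bond to hydrogen that is being broken has lost its stiff stretch at the saddle point: that motion has become the way over the barrier; half a quantum of a stretch near 3,000 cm-1, some 4 kcal/mol, is no longer there to be paid. For the dimethylamino group that crosses its ring, -2.1 kcal/mol is the first reaction's zero-point step; the 5,257 reactions from one molecule with no hydrogen among the atoms whose bonds form or break have a median of -1.9, with the first tenth at -3.3 and the last at -0.8 kcal/mol: it lies between the two tenths. Turning to the methyl hydrogen that goes over to the ring nitrogen, -3.5 kcal/mol is the second reaction's zero-point step; the 624 reactions from one molecule, where a hydrogen goes from carbon to nitrogen, have a median of -3.9, with the first tenth at -4.9 and the last at -3.1 kcal/mol: it lies between the two tenths. Amine shift and hydrogen shift set side by side, the two barriers lie within 1.0 kcal/mol of each other at both ends of the series, in electronic energy and in free energy (low modes after Grimme, 1 M).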